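Question: starting from the drawn structures, follow the rearrangement of `C=CC[N+](C)(C)[CH-]C(=O)N(C)C` to `C=CC[C@@H](C(=O)N(C)C)N(C)C` along its computed path, and state where the transition state lies, how high it is and in what order the bonds change.

The labelled reaction is `CN(C)[C:9](=O)[CH-:6][N+:1](C)(C)[CH2:8][CH:2]=[CH2:5]>>CN(C)[C:9](=O)[C@H:6]([CH2:5][CH:2]=[CH2:8])[N:1](C)C`. In the reactant, N1 is a quaternary nitrogen with a formal positive charge; it carries two methyl groups, the allylic methylene C8 and the carbon C6. C6 bears the formal negative charge and one hydrogen, and its other neighbour is the carbonyl carbon C9 of the dimethylamide group. The allyl chain runs from N1 through C8 and C2 to the terminal methylene C5, with the double bond drawn between C2 and C5. In the product, C6 is bonded to C5, N1 has become a neutral dimethylamino group on C6, and C8 is now the terminal methylene.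

Reading the two drawings against each other gives the bonds that change. C5-C6 forms. C8-N1 breaks. C2-C8 rises to a double bond, and C5-C2 drops to a single bond. The allyl group is handed from nitrogen to carbon and is attached through its other end.

Three things are open. Where on the path does the transition state lie? How high is it? Do the bond to nitrogen and the new bond to carbon change together, or one after the other?

Two conventions are needed for the walk along the path. For the energies, barriers are counted from the minimum at the reactant end of the path; unless something else is named they are given in electronic energy, in the gas phase, at B3LYP-D3(BJ)/def2-SVP. For the bonds, the bond orders are of Wiberg's kind, in the IAO basis.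

The place to look at near the reactant end is the allylic carbon C8 and its link to nitrogen, and beside it the gap between C5 and C6. In the calculation, at 18% of the stretch of the path in which the bonds change the electronic energy at B3LYP-D3(BJ)/def2-SVP in the gas phase is 4.8 kcal/mol above the minimum at the reactant end of the path, with C5-C6 at 2.90 Å (bond order 0.14), C8-N1 at 1.99 Å (0.47). This is also the location asked for: the transition state lies at 18% of the stretch of the path in which the bonds change. The climb comes out as a 4.8 kcal/mol barrier in electronic energy above the minimum at the reactant end of the path at B3LYP-D3(BJ)/def2-SVP in the gas phase. On the same geometries the second method gives a 12.7 kcal/mol barrier in electronic energy above the minimum at the reactant end of the path at ωB97M-V/def2-TZVP//B3LYP-D3(BJ)/def2-SVP in the gas phase.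

As for the sequence of the two bonds, along the path C5-C6 lags behind C8-N1.

What remains to look at is the product end, where C5 and C6 are drawn as bonded and the nitrogen is drawn free of the allyl group. There, at 100% of the stretch of the path in which the bonds change the electronic energy at B3LYP-D3(BJ)/def2-SVP in the gas phase is 22.2 kcal/mol below the minimum at the reactant end of the path, with C5-C6 at 1.62 Å (bond order 0.90), C8-N1 at 2.84 Å (0.01).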